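`COC[C@H:7](C(=O)OC)[CH2:6][O:2][C:5](C)=[O:3]`

A: C7 carries H7, a methoxymethyl arm and a methyl ester group. Its neighbour C6 is a methylene that holds the acetate through O2, and the carbonyl oxygen of that acetate is O3.
B: Show me the whole step as drawn.
A: Here it is: `COC[C@H:7](C(=O)OC)[CH2:6][O:2][C:5](C)=[O:3]>>COC[C:7](C(=O)OC)=[CH2:6].C[C:5](=[O:2])[OH:3]`.
B: What kind of step is that?
A: As drawn, from left to right, this step is an ester pyrolysis (syn elimination of an acid from a carboxylic or carbonic ester).
B: Which bonds have to change?
A: C6-O2 breaks, H7-C7 breaks and H7-O3 forms. C7-C6 rises to a double bond, O2-C5 rises to a double bond and C5-O3 drops to a single bond.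
B: And the shape?
A: H7, O3, C5, O2, C6 and C7 form a ring of six atoms at the transition state, where the carbonyl group of the methyl ester is s-trans to the forming C7-C6 double bond.
B: What would one expect from these structures alone?
A: The forecaster reasoned that the ester group on C7 would make H7 more acidic. It reasoned that negative charge building at C7 would spread into that carbonyl. The forecaster expected the ester to conjugate with the forming double bond as well.
B: And for the height of the barrier?
A: The forecaster expected a barrier somewhat below that of a simple alkyl acetate. It reasoned that a cyclic six-centre transition state without solvent or catalyst would still be costly.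
B: And for the energy of the products?
A: The forecaster reasoned that trading a carbon-oxygen sigma bond and a carbon-hydrogen bond for a pi bond and an oxygen-hydrogen bond would be uphill. It expected the conjugation of the product to soften that cost.
B: Now the calculation. On what terms are its energies quoted?
A: Energies are given in electronic energy at ωB97M-V/def2-TZVP//B3LYP-D3(BJ)/def2-SVP in the gas phase and a barrier is counted from the reactant at its lowest located minimum, unless something else is named.
B: And this saddle point?
A: The calculation finds a 44.0 kcal/mol barrier above the reactant at its lowest located minimum, in electronic energy at ωB97M-V/def2-TZVP//B3LYP-D3(BJ)/def2-SVP in the gas phase. The blind forecast of 44.0 kcal/mol for the barrier in electronic energy above the reactant at its lowest located minimum at ωB97M-V/def2-TZVP//B3LYP-D3(BJ)/def2-SVP in the gas phase came out exactly right, which counts as a hit.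
B: Is there a second starting point?
A: Yes: the step also has a 41.8 kcal/mol barrier above the minimum at the reactant end of the path, in electronic energy at ωB97M-V/def2-TZVP//B3LYP-D3(BJ)/def2-SVP in the gas phase.
B: What do other levels make of the same geometries?
A: On the geometries optimised at B3LYP-D3(BJ)/def2-SVP, the saddle point's and those of the minima on both sides, the barrier in electronic energy above the reactant at its lowest located minimum in the gas phase comes to 40.8 kcal/mol at B3LYP-D3(BJ)/def2-SVP, 40.3 kcal/mol at B3LYP-D3(BJ)/def2-TZVP, 45.3 kcal/mol at M06-2X/def2-TZVP, 40.6 kcal/mol at PBE0-D3(BJ)/def2-SVP and 44.0 kcal/mol at ωB97M-V/def2-TZVP.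
B: Set them against the geometry's own level, one at a time.
A: Set against B3LYP-D3(BJ)/def2-SVP, B3LYP-D3(BJ)/def2-TZVP//B3LYP-D3(BJ)/def2-SVP moves the barrier, counted from the reactant at its lowest located minimum, by 0.5 kcal/mol: the two values count as about the same; both barriers are in electronic energy in the gas phase.
B: The next one?
A: Set against B3LYP-D3(BJ)/def2-SVP, PBE0-D3(BJ)/def2-SVP//B3LYP-D3(BJ)/def2-SVP moves the barrier, counted from the reactant at its lowest located minimum, by 0.2 kcal/mol: the two values count as about the same; both barriers are in electronic energy in the gas phase.
B: And the remaining one?
A: Set against B3LYP-D3(BJ)/def2-SVP, M06-2X/def2-TZVP//B3LYP-D3(BJ)/def2-SVP raises the barrier, counted from the reactant at its lowest located minimum, by 4.5 kcal/mol; both barriers are in electronic energy in the gas phase.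
B: Where does the step lead?
A: The path has a reaction energy that comes to 10.2 kcal/mol between the minima at the two ends of the path, in electronic energy at ωB97M-V/def2-TZVP//B3LYP-D3(BJ)/def2-SVP in the gas phase. The same path has a reaction energy that comes to 9.4 kcal/mol between the minima at the two ends of the path, in electronic energy at B3LYP-D3(BJ)/def2-SVP in the gas phase. The step has a reaction energy that comes to 16.2 kcal/mol between the separate, relaxed molecules of the two sides, in electronic energy at ωB97M-V/def2-TZVP//B3LYP-D3(BJ)/def2-SVP in the gas phase. The blind forecast of 11.0 kcal/mol for the reaction energy in electronic energy between the separate, relaxed molecules of the two sides at ωB97M-V/def2-TZVP//B3LYP-D3(BJ)/def2-SVP in the gas phase came out 5.2 kcal/mol too low.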